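`Fc1cccc(/[CH:2]=[CH:4]\[CH2:9][O:3][C:7]#[N:8])c1>>Fc1cccc([C@@H:2]([N:8]=[C:7]=[O:3])[CH:4]=[CH2:9])c1`

`CC(C)O/[CH:2]=[CH:4]\[CH2:9][O:3][C:7]#[N:8]>>CC(C)O[C@@H:2]([CH:4]=[CH2:9])[N:8]=[C:7]=[O:3]`

The pair shown is made of two reactions of a single class: from left to right as drawn, a [3,3]-sigmatropic rearrangement of an allylic cyanate or thiocyanate to an isocyanate or isothiocyanate each time.

The single change between the two structures is the group on C2: the 3-fluorophenyl member carries a 3-fluorophenyl ring there, the isopropoxy member an isopropoxy group joined through its oxygen. On the left-hand side of each reaction stands the allylic cyanate: C2 is double-bonded to C4, C4 is joined to the methylene carbon C9, and C9 is bonded to O3, which bears the cyano group of C7 and N8. On the right-hand side stands the isocyanate, with C7 between N8 and O3 and a double bond to each, and with C4 and C9 as a vinyl group on C2. The right-hand side has one bond that the left-hand side lacks, the new bond N8-C2, and O3-C9 is lost. C9-C4 rises to a double bond, C4-C2 drops to a single bond, and C7-O3 rises to a double bond. N8-C7 is triple on the left-hand side and double on the right-hand side. In both members the changed group stands on C2 itself, an atom whose bonds change: on the left-hand side C2 is an end of the double bond, and on the right-hand side it is the carbon that holds N8, C4 and that group.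

In the solvent model no structure is relaxed again: reactants and products stand as optimised in the gas phase; either member's reaction energy is a difference between the reactant and the product, each at its lowest located minimum: right-hand side less left-hand side; which member has the lower, that is the more negative, reaction energy is said only for differences above 1.0 kcal/mol; the four reaction energies are electronic energies, computed at B3LYP-D3(BJ)/def2-SVP.

For the reaction energy in the gas phase the calculation returns -27.9 kcal/mol for the 3-fluorophenyl member and -25.0 kcal/mol for the isopropoxy member; the 3-fluorophenyl member's reaction energy is the lower of the two, by 2.9 kcal/mol.

The 3-fluorophenyl member has a reaction energy of -26.0 kcal/mol in a conductor-like polarizable continuum model of toluene, the isopropoxy member one of -23.2 kcal/mol; the two differ by 2.8 kcal/mol, with the 3-fluorophenyl member the lower.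

The difference, the isopropoxy member's reaction energy less the 3-fluorophenyl member's, is itself a reaction energy: that of a formal exchange, the isopropoxy member's reaction run forwards and the 3-fluorophenyl member's run backwards.

As the medium changes, the 3-fluorophenyl member's reaction energy shifts by +1.9 kcal/mol, the isopropoxy member's by +1.8 kcal/mol: the difference goes from +2.9 kcal/mol to +2.8 kcal/mol, a change of 0.1 kcal/mol.

Within the class (205 counted pairs from 147 reactions), signs aside, the median is 1.5 kcal/mol for a reaction energy's shift and 0.2 kcal/mol for a difference's change, and 0.5 kcal/mol bounds the change in eight pairs out of ten; of 151 pairs with a lower member in the gas phase, that member is still the lower in the conductor-like model of toluene in 143, the other one in none, and the call is too close in 8; that count includes this pair.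

If a further pair from the class is to be judged, the difference in the gas phase serves as the estimate in the conductor-like model of toluene, to within 0.5 kcal/mol eight times out of ten; in 143 of the 151 ranked pairs the lower member stays the same; one reaction energy alone shifts by 1.5 kcal/mol in the median, at least double the 0.2 kcal/mol of a difference; agreement between the two settings is counted; the accuracy of the continuum model is a separate matter.

Held against that rule, this pair's difference changes by 0.1 kcal/mol, within the rule's 0.5 kcal/mol; in the gas phase as in the conductor-like model of toluene, the lower reaction energy belongs to the 3-fluorophenyl member.

How often such an estimate holds was counted on some computed cases of the class; for further cases it may hold less often.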